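`C([C@@H](C(N[C@H:2]([C@@H:8](C)[O:5][C:1](C)=[O:4])C(OCC(C)C)=O)=O)N)C(=O)O`

C2 carries the ester group, the amide nitrogen and H2. C8 next to it carries a methyl group and the acetate oxygen O5, and the acetate carbon C1 also holds the carbonyl oxygen O4. The step as drawn is `C([C@@H](C(N[C@H:2]([C@@H:8](C)[O:5][C:1](C)=[O:4])C(OCC(C)C)=O)=O)N)C(=O)O>>[C:1](=[O:5])(C)[OH:4].[C@H](N)(CC(O)=O)C(N/[C:2](C(OCC(C)C)=O)=[CH:8]\C)=O`.

The drawing shows a loss of acetic acid from an acetate.

What has to change? O4-H2 forms, while O5-C8 and C2-H2 break. In the drawn products C8-C2 becomes a double bond, C1-O5 becomes double and C1-O4 becomes single.

What should these groups do to the barrier? The forecaster reasoned that the methyl group on C8 would help carbon-oxygen cleavage. It expected the ester group next to C8 to destabilise cationic character there. The forecaster reasoned that the ester carbonyl and the amide nitrogen on C2 would make H2 unusually acidic. It expected the same two groups to stabilise developing carbanion character at C2. The conjugated alkene should lower the barrier through product stabilisation. The forecaster concluded that the barrier should lie below that of a plain secondary acetate.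

What about the geometry around H2? The forecaster reasoned that the acidic hydrogen and the poor cation site would favour proton transfer at the transition state. H2 should therefore stand closer to O4 than to C2.

Now the geometries themselves. The computation finds C2-H2 measuring 1.09 Å in the path's first minimum and O5-C8 measuring 1.45 Å at the path's reactant end. Acetic acid has O4-H2 measuring 0.98 Å at the end of the path. The saddle point shows an O4-H2 length of 1.21 Å and O5-C8 at 1.90 Å and C2-H2 at 1.39 Å. The forecast of 1.27 Å for O4-H2 is 0.06 Å longer than the calculated value. The guess of 1.36 Å for C2-H2 is 0.03 Å shorter than the calculated value.

How far has each bond changed? GFN2-xTB supplied the Wiberg bond orders. The three bonds that form or break carry an O4-H2 bond order of 0.45 at the saddle, an O5-C8 bond order of 0.41 and a C2-H2 bond order of 0.37. Around the acetate carbon and across C8-C2, the optimised structure shows a C1-O4 bond order of 1.40, a C1-O5 bond order of 1.48 and a C8-C2 bond order of 1.24.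

How high does the barrier lie? Gas-phase free energy (low modes after Grimme, at 298 K and 1 atm) is meant, measured from the minimum at the start of the path. A neural network potential named OrbMol v2 provided both energies and geometries. The potential imitates ωB97M-V with def2-TZVPD. A small network trained on related steps at the potential's target DFT level corrected each electronic energy. For this step the computation gives a barrier of 33.8 kcal/mol. The blind guess of 41.0 kcal/mol for the barrier lies 7.2 kcal/mol over the calculated value. The barrier is that of a single starting conformer.

Where does the step finish? The two sides are set apart by an energy change of 1.4 kcal/mol between the two end minima, with the products together as one complex. The correction enters the electronic energy only, and the thermal terms are the potential's own.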